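We start at the reactant end of the path, where every bond stands as drawn. On the board we have the reaction `C/[N:3]=[N+:8](\C)[N-:2]C(=O)C(F)(F)F.FC[C:4]#[CH:1]>>C[N:3]1[N:8](C)[N:2](C(=O)C(F)(F)F)[C:4](CF)=[CH:1]1`. The step drawn here, read from left to right, is a 1,3-dipolar cycloaddition of an azimine to an alkyne.

Let us read the left side atom by atom. The azimine is a chain of three nitrogens, N3, N8 and N2. N3 carries a methyl group and is drawn double to N8. N8, the middle atom, carries the second methyl group and a formal positive charge. N2 carries a formal negative charge and the trifluoroacetyl group. In the other partner, C4 and C1 are the two ends of the triple bond: C4 carries the fluoromethyl group, and C1 is the terminal carbon with its hydrogen.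

Now we read the right side. N3 is bonded to C1 and N2 is bonded to C4, so two bonds form, and the three nitrogens and the two alkyne carbons close into a ring of five atoms. No bond breaks as drawn. In that ring C1-C4 is drawn double, where the left side has it triple, and N3-N8 drops to a single bond. The formal charges of the left side are gone on the right: N8 and N2 are both drawn neutral. The trifluoroacetyl group stays on N2, the fluoromethyl group stays on C4, and both methyl groups stay where they are.

We need two conventions on the board as well. What follows is electronic energy at B3LYP-D3(BJ)/def2-SVP in the gas phase wherever nothing else is named, with each barrier counted from the complex of the two partners. Bond orders are Wiberg bond orders in the IAO basis.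

Now we look at N3 with C1 and at N2 with C4. 3% into the stretch of the path in which the bonds change, the electronic energy at B3LYP-D3(BJ)/def2-SVP in the gas phase stands at 6.9 kcal/mol above the complex of the two partners; N3-C1 is 2.50 Å long (bond order 0.08), N2-C4 is 2.62 Å long (0.05).

Where does the transition state lie? The transition state comes at 41% of the stretch of the path in which the bonds change.

How far have the two forming bonds come there? The two forming bonds have made 31% of their change in bond order at the transition state, on average: by that measure (under 40% early, over 60% late) it is early; where it lies on the way, in per cent of the stretch, is another measure.

How high does the transition state stand? The calculation gives a 14.4 kcal/mol barrier in electronic energy above the complex of the two partners at B3LYP-D3(BJ)/def2-SVP in the gas phase. Next to it stands a 17.4 kcal/mol barrier in electronic energy above the complex of the two partners at ωB97M-V/def2-TZVP//B3LYP-D3(BJ)/def2-SVP in the gas phase.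

The path has a single stage.

We turn back to the atoms N3, C1, N2 and C4. 77% into the stretch of the path in which the bonds change, the electronic energy at B3LYP-D3(BJ)/def2-SVP in the gas phase stands at 7.3 kcal/mol below the complex of the two partners; N3-C1 is 1.65 Å long (bond order 0.89), N2-C4 is 1.84 Å long (0.69).

The point at 77% of that stretch is not the path's end: its energy stands 49.8 kcal/mol above the minimum at the product end of the path. The whole step has a reaction energy in electronic energy between the minima at the two ends of the path at B3LYP-D3(BJ)/def2-SVP in the gas phase that comes to -57.1 kcal/mol.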